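Hydrogen member: `[CH:6]#[N+:8][O-:3].FC(F)(F)Oc1ccc([C:5]#[N:7])cc1>>FC(F)(F)Oc1ccc(-[c:5]2[o:3][n:8][cH:6][n:7]2)cc1`. Vinyl member: `C=C[C:6]#[N+:8][O-:3].FC(F)(F)Oc1ccc([C:5]#[N:7])cc1>>C=C[c:6]1[n:8][o:3][c:5](-c2ccc(OC(F)(F)F)cc2)[n:7]1`. Read from left to right, both reactions drawn here are of one class: each is a 1,3-dipolar cycloaddition of a nitrile oxide to a cyano group.

What stays the same in both: the nitrile partner, a benzene ring with a cyano group on one carbon and a trifluoromethoxy group on the carbon para to it. The cyano carbon is C5 and the cyano nitrogen is N7, joined by a triple bond. The other partner in both is a nitrile oxide, with the chain C6, N8, O3. C6-N8 is a triple bond as drawn, N8 has the formal positive charge and O3 the formal negative one.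

Bond changes, same in both members: two bonds form, C6-N7 and O3-C5. All atoms stay in the product and no bond breaks. C6-N8 and N7-C5, triple in the reactants, are ring bonds in the product.

The one group changed is the group on C6. The hydrogen member has a hydrogen atom there; the vinyl member has a vinyl group, attached through one of its two carbons. Either way the group stands directly on a reacting atom, one that gains a bond.

Products: each is a neutral oxadiazole, a five-membered aromatic ring running C5, O3, N8, C6, N7 and back to C5. C5 carries the trifluoromethoxy-substituted benzene ring in both. C6 carries hydrogen in the hydrogen member's product and the vinyl group in the vinyl member's product.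

A gap is called only where it is larger than 1.0 kcal/mol; both members' barriers are counted from the separated molecules; electronic energy and the gas phase hold for every barrier here; no structure is optimised anew for either level: the geometries are those of B3LYP-D3(BJ)/def2-SVP. The hydrogen member's barrier stands at 15.8 kcal/mol and the vinyl member's at 13.5 kcal/mol at B3LYP/def2-SVP; the vinyl member's is the lower by 2.3 kcal/mol. At B3LYP-D3(BJ)/def2-SVP the calculation gives 11.8 kcal/mol for the hydrogen member and 8.3 kcal/mol for the vinyl member, a gap of 3.5 kcal/mol with the vinyl member as the lower. The change from B3LYP/def2-SVP to B3LYP-D3(BJ)/def2-SVP moves the hydrogen member's barrier by -4.0 kcal/mol and the vinyl member's by -5.2 kcal/mol; the gap, the vinyl member's barrier less the hydrogen member's, goes from -2.3 kcal/mol to -3.5 kcal/mol: a move of 1.2 kcal/mol. For the 60 pairs counted in this class, which 45 reactions make up, a gap moves by 0.5 kcal/mol in the median where a barrier moves by 4.8 kcal/mol (sizes alone), and by 0.8 kcal/mol or less in eight pairs of ten; the order that is called at B3LYP/def2-SVP, in 44 pairs, stands at B3LYP-D3(BJ)/def2-SVP in 41, is turned round in none and is too close to call in 3; this pair is among those counted. Where a further pair of the class comes in, the estimate of the gap at B3LYP-D3(BJ)/def2-SVP is the gap at B3LYP/def2-SVP, to within 0.8 kcal/mol in eight cases of ten; the barriers themselves move at least twice as far: 4.8 kcal/mol in the median against 0.5 kcal/mol; none of these numbers says how accurate either level is. This pair's gap moves by 1.2 kcal/mol, beyond the 0.8 kcal/mol that eight of ten keep; the order of the two holds, with the vinyl member the lower at B3LYP/def2-SVP as at B3LYP-D3(BJ)/def2-SVP.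

How often such an estimate holds was counted on some computed cases of the class; for further cases it may hold less often.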